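`CC(C)/[CH:3]=[CH:6]/[CH2:7][S@:5](C)=[O:2]`

A ring of five atoms, O2, S5, C7, C6 and C3, holds every bond change in the reaction `CC(C)/[CH:3]=[CH:6]/[CH2:7][S@:5](C)=[O:2]>>CC(C)[C@@H:3]([CH:6]=[CH2:7])[O:2][S:5]C`. The reactant is an allylic sulfoxide. Its sulfur S5 is a stereocentre that carries oxygen O2, a methyl group and the methylene carbon C7. C7 is joined to C6, and C6 stands in an (E) double bond to C3. C3 bears one hydrogen and an isopropyl group, and C6 bears one hydrogen. In this step a new C3-O2 bond forms and the C7-S5 bond breaks. The C3-C6 double bond drops to a single bond, C6-C7 rises to a double bond, and S5-O2 drops to a single bond. In the product, C3 is a stereocentre bearing O2 and a vinyl group with C7 as its methylene end, and S5 is bound to O2 and its methyl group alone.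

The numbers of 32 reactions of our own computing, each, as drawn, a [2,3]-sigmatropic rearrangement of an allylic sulfoxide or selenoxide (the Mislow-Evans type), stand together on a card (a summary in numbers, counted over reactions of one class) of this reaction's class; all of them start from allyl methyl sulfoxide, an allyl methyl sulfoxide with a group on the middle carbon, an (E) group on the far end carbon or two methyl groups on the far end carbon of the allyl part, or a sulfoxide with an unsubstituted allyl group and a carbon group other than methyl on sulfur; each holds 6 to 11 non-hydrogen atoms in all. Energies are electronic energies at ωB97M-V/def2-TZVP//B3LYP-D3(BJ)/def2-SVP in the gas phase; a barrier counts from the minimum at the reactant end of the path. With 25.6 kcal/mol as their median, eight of ten of the card's barriers fall between 23.8 kcal/mol and 28.6 kcal/mol. Tried on its own members, each left out in turn, the median of the others misses the calculated barrier by 1.6 kcal/mol on the mean; 75% of these estimates lie within two kcal/mol. The estimate for this reaction is 25.6 kcal/mol: the median of the members beside it. This reaction's own calculation finds a barrier of 24.6 kcal/mol. That lies inside the span of the card's middle eight tenths. The estimate stands 1.0 kcal/mol too high, which is smaller than the 1.6 kcal/mol that the card errs by on the mean. At the saddle point, C3-O2 measures 2.02 Å to 2.12 Å in eight of ten of the card's reactions, 2.07 Å by the card's estimate and 2.12 Å in the calculation; C7-S5 measures 2.42 Å to 2.54 Å in eight of ten of the card's reactions, 2.49 Å by the card's estimate and 2.47 Å in the calculation.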